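Two ketenes meet, one carrying chlorine and one carrying fluorine: what do they make, and what barrier do I quote for it?

Begin with the groups on the reacting atoms, which the drawing gives at once: `O=[C:9]=[CH:1]Cl.O=[C:6]=[CH:8]F>>O=[C:9]1[C@@H:1](Cl)[C:6](=O)[C@@H:8]1F`. As drawn, from left to right, this step is a [2+2] cycloaddition of two ketenes to a cyclobutane-1,3-dione.

Take the chloroketene, `O=[C:9]=[CH:1]Cl`. Its C9 carries a double bond to oxygen and a double bond to C1, and it bears no hydrogen and no halogen. Its C1 carries one hydrogen and the chlorine. The fluoroketene, `O=[C:6]=[CH:8]F`, is built the same way under other labels: C6 carries a double bond to oxygen and a double bond to C8, and C8 carries one hydrogen and the fluorine. Each molecule brings one carbon with an oxygen on it and one carbon with a halogen on it, and these four carbons are the reacting atoms.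

Now pair them up. Two bonds form, and each joins a carbon of one ketene to a carbon of the other. C1-C6 forms between the chlorine-bearing carbon and the oxygen-bearing carbon of the fluoroketene. C9-C8 forms between the oxygen-bearing carbon of the chloroketene and the fluorine-bearing carbon. The drawing joins no two halogen-bearing carbons and no two oxygen-bearing carbons. No bond breaks outright: C1-C9 drops to a single bond, and C8-C6 drops to a single bond. The carbon-oxygen double bonds stay double as drawn, and the bonds to hydrogen, chlorine and fluorine stay in place.

What is new in the product, `O=[C:9]1[C@@H:1](Cl)[C:6](=O)[C@@H:8]1F`, is a four-membered carbon ring, running C9, C1, C6, C8, with carbonyl groups at C9 and C6, and with C1 and C8 each drawn with a defined configuration.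

B3LYP-D3(BJ)/def2-SVP for energies, geometries and harmonic frequencies alike, ideal gases at 298.15 K and 1 atm each; in this class two molecules meet at the saddle point, and barriers count from the separated molecules. The Gibbs free energy of activation is the electronic barrier plus the changes in zero-point energy and thermal enthalpy, plus the entropy term, which is minus the temperature times the change in entropy. 4.3 kcal/mol in electronic energy, 17.8 kcal/mol in free energy: a correction of +13.5 kcal/mol. Two molecules become one unit at the saddle point, so free motion turns into vibration: the entropy term alone comes to +13.0 kcal/mol. 99 reactions counted for the class: a median correction of +13.8 kcal/mol, four in five between +12.9 kcal/mol and +14.7 kcal/mol; here it lies inside that range. Adding 13.8 kcal/mol to the electronic barrier of each of these reactions gave the one in free energy to within 0.9 kcal/mol in at least four cases in five: the margin to keep. Here: 4.3 kcal/mol plus 13.8 kcal/mol makes 18.1 kcal/mol, against 17.8 kcal/mol computed: 0.3 kcal/mol apart, inside the margin.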